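The forecaster could see the structures of both molecules and the bonds that change, with the level and the medium named. It could see no number from the calculation: no energy, no length, no bond order.

The reaction as drawn is `c1ccc([CH:8]=[N+:9]=[N-:5])cc1.COC(=O)C[C:1]#[CH:6]>>COC(=O)C[C:1]1=[CH:6][N:5]=[N:9][C@H:8]1c1ccccc1`. The step drawn here, read from left to right, is a 1,3-dipolar cycloaddition of a diazo compound to an alkyne. Partner A is `[N-:5]=[N+:9]=[CH:8]c1ccccc1`, which bears N5, C8 and N9, and partner B is `[CH:6]#[C:1]CC(=O)OC`, which bears C1 and C6.

What do the drawings show? C8 carries the phenyl group and a hydrogen. It stands at one end of the diazo unit, with N9 in the middle and N5 at the other end. In the alkyne, C6 is the terminal carbon, and C1 is the inner carbon, which bears the methylene group leading to the ester group. Two bonds form, C8-C1 and N5-C6, and the product holds a five-membered ring of C8, N9, N5, C6 and C1. C1-C6 drops to a double bond, and C8-N9 drops to a single bond.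

What should the transition state look like from the structures alone? The forecaster reasoned that C8 was the nucleophilic end of the dipole and that the phenyl group would raise its donating character. The forecaster thought that the alkyne was essentially unactivated, with the ester group one saturated carbon removed from C1. It reasoned that the carbon-carbon contact would be the stronger frontier interaction, so C8-C1 should be shorter than N5-C6 at the transition state. Both distances should stay far from their final values, so the transition state should be early. The forecaster judged that the phenyl stabilisation of the dipole and the weak activation of the alkyne should shape the barrier from the complex, and that tying the partners into a ring should add to it through lost freedom.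

How high is the climb? Energies need one footing before any figure. Energies are given in free energy (harmonic, 1 M) at ωB97M-V/def2-TZVP//B3LYP-D3(BJ)/def2-SVP in the gas phase and a barrier is counted from the complex of the two partners, unless something else is named. Across the levels of the calculation, the barrier in free energy (harmonic, 1 M) above the complex of the two partners in the gas phase, always with the saddle point and the minima on both sides as optimised at B3LYP-D3(BJ)/def2-SVP, comes to 20.9 kcal/mol at B3LYP-D3(BJ)/def2-SVP, 22.1 kcal/mol at B3LYP-D3(BJ)/def2-TZVP, 19.6 kcal/mol at PBE0-D3(BJ)/def2-SVP, 25.3 kcal/mol at ωB97X-D/def2-TZVP and 23.5 kcal/mol at ωB97M-V/def2-TZVP. The blind forecast of 22.0 kcal/mol for the barrier in free energy (harmonic, 1 M) above the complex of the two partners at ωB97M-V/def2-TZVP//B3LYP-D3(BJ)/def2-SVP in the gas phase was 1.5 kcal/mol too low, which counts as a hit.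

Where does the path end? The step closes with a reaction energy that comes to -42.4 kcal/mol in free energy (harmonic, 1 M) between the minima at the two ends of the path at ωB97M-V/def2-TZVP//B3LYP-D3(BJ)/def2-SVP in the gas phase.

How long are the forming bonds at the saddle point? For the new carbon-carbon bond, the calculation sets C8-C1 at 1.50 Å at the product end of the path beside C8-C1 at 2.27 Å at the transition state. The forecast of 2.25 Å for C8-C1 was 0.02 Å too short, which counts as a hit.

The new nitrogen-carbon bond has N5-C6 at 1.43 Å at the product end of the path and N5-C6 at 2.25 Å at the transition state. The forecast of 2.50 Å for N5-C6 was 0.25 Å too long.

What does the change of shape cost each partner? The electronic distortion energy of partner A at B3LYP-D3(BJ)/def2-SVP in the gas phase, 17.5 kcal/mol, is larger than that of partner B, 11.5 kcal/mol. Opposite that stands an electronic interaction energy of -20.3 kcal/mol between the two distorted partners at the transition state at B3LYP-D3(BJ)/def2-SVP in the gas phase.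

Which motion carries the system over the saddle point? The optimised structure has a single imaginary frequency of 467i cm-1. C8-C1 makes up 58% of the stretching of the two forming bonds in the imaginary mode, and N5-C6 makes up 42% of the stretching of the two forming bonds in the imaginary mode. Along the path the bonds change in one stage.

How far along is the step at the saddle point? The charges are IAO charges and the bond orders are of Wiberg's kind, in the IAO basis, at B3LYP-D3(BJ)/def2-SVP. The forming bonds show a bond order of 0.28 for C8-C1 at the transition state and a bond order of 0.29 for N5-C6. The bonds within the two partners have a bond order of 1.27 for C8-N9, a bond order of 2.55 for C1-C6 and a bond order of 2.27 for N5-N9. C8-C1 has covered 29% of the way to its product bond order, and N5-C6 has covered 26% of the way to its product bond order. The two forming bonds have made 27% of their change in bond order on average. The blind forecast that the transition state would be early holds: the transition state is early.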